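Let us start with the molecule at rest, at the reactant end of the path, where every bond is still as drawn. You have `O=[S@@:4]1[CH2:9][C:7](Cl)=[CH:8][CH2:3][O:6]1`, a ring of six atoms. Walk round it with me: S4 is bonded to the methylene carbon C9, C9 to C7, which bears the chlorine, C7 is double-bonded to C8, C8 is bonded to the methylene carbon C3, C3 to O6, and O6 brings you back to S4. One further oxygen stands outside the ring, double-bonded to S4.

What leaves the ring? The products are `O=[S:4]=[O:6]` and `Cl[C:7](=[CH2:9])[CH:8]=[CH2:3]`. Compare them with the reactant and you can read off every change. C9-S4 breaks. C3-O6 breaks. C9-C7 rises to a double bond, and C8-C3 rises to a double bond. C7-C8 drops to a single bond. O6-S4 rises to a double bond. All six ring atoms take part, so the reacting atoms at the transition state form a ring of six atoms; its shape is endo.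

That leaves things the drawing does not tell you. Where along the path does the transition state lie? How long are the two breaking bonds there? How high is the climb? And does the path run in one go, or does it rest somewhere on the way?

Two conventions, then we walk. On words: by bond order is meant the Wiberg bond order in the IAO basis, by charge the IAO charge. On energies: unless something else is named, an energy here is an electronic energy at B3LYP-D3(BJ)/def2-SVP in the gas phase, and a barrier is counted from the minimum at the reactant end of the path.

Take the last question at the outset. How many stages? In the calculation, the path has a single stage. And where is the top? Here the transition state lies at 49% of the stretch of the path in which the bonds change, and judged by how far the bond changes have come, the transition state is central.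

Now go to that place and look at the two bonds that hold sulfur dioxide to the carbon chain, the one from sulfur to C9 and the one from oxygen to C3. You find that at 49% of the stretch of the path in which the bonds change the electronic energy at B3LYP-D3(BJ)/def2-SVP in the gas phase is 21.3 kcal/mol above the minimum at the reactant end of the path, with C9-S4 at 2.26 Å (bond order 0.42), C3-O6 at 1.97 Å (0.40).

At which point has each of these two bonds gone through the middle of its own change? For the bond to sulfur, C9-S4 is half changed at 47% of the stretch of the path in which the bonds change. For the bond to oxygen, C3-O6 is half changed at 44% of that stretch.

How high is the climb, then? The path itself has a 21.3 kcal/mol barrier in electronic energy above the minimum at the reactant end of the path at B3LYP-D3(BJ)/def2-SVP in the gas phase. A second calculation on the same geometries yields a 25.1 kcal/mol barrier in electronic energy above the minimum at the reactant end of the path at ωB97M-V/def2-TZVP//B3LYP-D3(BJ)/def2-SVP in the gas phase.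

Now move on over the top and toward the product end. What is there to look at? The same two distances, and what remains of the bond orders between the two fragments as they part. Close to the end of the stretch, at 97% of the stretch of the path in which the bonds change the electronic energy at B3LYP-D3(BJ)/def2-SVP in the gas phase is 11.9 kcal/mol above the minimum at the reactant end of the path, with C9-S4 at 2.70 Å (bond order 0.11), C3-O6 at 2.61 Å (0.05).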